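Question: which ring closes in the step `C[C:4](C)=[S+:7][O-:2].COC(=O)[C:3](OC(C)=O)=[CH2:6]>>COC(=O)[C@:3]1(OC(C)=O)[C:4](C)(C)[S:7][O:2][CH2:6]1`, and which bonds are new in it?

The ring in which the bonds change has five atoms: C3, C4, S7, O2 and C6. The step drawn here, read from left to right, is a 1,3-dipolar cycloaddition of a sulfine (a thiocarbonyl oxide) to an alkene. The left side holds two molecules. The sulfine `C[C:4](C)=[S+:7][O-:2]` brings three ring atoms, with C4 doubly bonded to S7 and O2 singly bonded to S7; S7 carries a formal positive charge and O2 a formal negative charge. C4 bears two methyl groups. The alkene `[CH2:6]=[C:3](OC(C)=O)C(=O)OC` brings the other two ring atoms: C3, which bears a methoxycarbonyl group and an acetoxy group, and C6, a methylene end. The right side holds one molecule, the five-membered ring `COC(=O)[C@@:3]1(OC(C)=O)[CH2:6][O:2][S:7][C:4]1(C)C`. Two bonds form: C4-C3, between the sulfine's carbon and the substituted alkene carbon, and O2-C6, between the sulfine's oxygen and the methylene end. Neither new bond touches S7, the middle atom of the sulfine's three. C3-C6 drops to a single bond, and C4-S7 drops to a single bond. The formal charges on S7 and O2 are gone on the product side. C3 is a stereocentre in the product, drawn in one configuration, and C4 is no stereocentre.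

Both reaction energies are differences between the separate, relaxed molecules of the two sides, product side less reactant side; in this class two molecules become one; a single level serves throughout, B3LYP-D3(BJ)/def2-SVP in the gas phase, for geometries and harmonic frequencies too. This step's reaction energy: -37.5 kcal/mol in electronic energy, -33.0 kcal/mol with zero-point energy; the correction is +4.5 kcal/mol. Every vibration keeps some energy even at absolute zero, its zero-point energy; one molecule made from two has more vibrations than the two had together. Whatever the class, over 22,029 computed steps in which two molecules become one, the largest with 28 non-hydrogen atoms, the median correction is +4.5 kcal/mol, four in five from +3.4 kcal/mol to +5.6 kcal/mol; where no class is known, add 4.5 kcal/mol to the electronic reaction energy and keep a margin of 1.1 kcal/mol. That margin comes from the classes counted, most of them cycloadditions, and holds less often outside them. In this class by itself 512 steps are counted: a median correction of +4.7 kcal/mol, with four in five from +4.3 kcal/mol to +5.1 kcal/mol; the step told here stands inside that range. To estimate the reaction energy with zero-point energy of a further step of this class, add 4.7 kcal/mol to its electronic reaction energy and allow 0.4 kcal/mol, as far as that range reaches from the median; a margin here is on the correction alone, not on the reaction energy's own accuracy. For this step the coarser estimate, -33.0 kcal/mol, meets the computed value to the tenth. By the class's median, -37.5 kcal/mol plus 4.7 kcal/mol, the estimate for this step is -32.8 kcal/mol: a gap of 0.2 kcal/mol to the computed -33.0 kcal/mol, inside the class's margin of 0.4 kcal/mol; of the two the rule by the count of molecules lands nearer. A basis as small as def2-SVP describes oxidised sulfur poorly. With the geometries unchanged, a better level, ωB97M-V/def2-TZVP, gives this step an electronic reaction energy of -30.1 kcal/mol.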